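All four paths start from the same two structures, `C[C:6]1=[CH:9]C[CH:4]=[CH:8]1` and `FC(F)C[CH:3]=[O:1]`, and what differs between the paths has to be pinned down before any energy is worth asking for. The first is a five-membered ring with a methyl group on C6; its diene ends are C9, next to C6, and C4. In the second, C3 is double-bonded to O1 and carries a two-carbon chain that ends in two fluorine atoms.

Which atoms can meet? C3 and O1 can bridge C9 and C4 in two orientations. On the para paths, C4-C3 and C9-O1 form, as drawn in `C[C:6]1=[CH:9]C[CH:4]=[CH:8]1.FC(F)C[CH:3]=[O:1]>>C[C:6]1=[CH:8][C@H:4]2C[C@@H:9]1[O:1][C@H:3]2CC(F)F`. On the meta paths, C9-C3 and C4-O1 form, as drawn in `C[C:6]1=[CH:9]C[CH:4]=[CH:8]1.FC(F)C[CH:3]=[O:1]>>C[C:6]1=[CH:8][C@H:4]2C[C@@H:9]1[C@@H:3](CC(F)F)[O:1]2`. Each orientation then goes by two names, endo and exo, and the drawn products tell them apart: endo para leads to `C[C:6]1=[CH:8][C@H:4]2C[C@@H:9]1[O:1][C@H:3]2CC(F)F` and exo para to `C[C:6]1=[CH:8][C@@H:4]2C[C@H:9]1[O:1][C@H:3]2CC(F)F`, endo meta to `C[C:6]1=[CH:8][C@H:4]2C[C@@H:9]1[C@@H:3](CC(F)F)[O:1]2` and exo meta to `C[C:6]1=[CH:8][C@H:4]2C[C@@H:9]1[C@H:3](CC(F)F)[O:1]2`. The paths share the rest of the drawing: C3-O1 drops to a single bond, C4-C8 drops to a single bond, C6-C9 drops to a single bond and C6-C8 rises to a double bond. At the transition state of each path the reacting atoms form a ring of six atoms.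

That leaves open what the structures alone cannot tell. How high is the barrier on each path? How wide is the gap between any two of them? What separates the four transition states?

The transition states come first, and their yardsticks need naming. The charges are IAO charges and the bond orders are of Wiberg's kind, in the IAO basis, at B3LYP-D3(BJ)/def2-SVP. How far have the new bonds come at the top of each path? The transition state is central in all four paths. In the bond orders, the two forming bonds have made 45% of their change in bond order on average at the transition state of the endo para path, and the two forming bonds have made 43% of their change in bond order on average at the transition state of the endo meta path. On the exo side, the two forming bonds have made 43% of their change in bond order on average at the transition state of the exo para path, and the two forming bonds have made 42% of their change in bond order on average at the transition state of the exo meta path.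

An energy means something once its convention is stated. Unless something else is named, barriers are counted from the separated molecules and given in electronic energy, in the gas phase, at ωB97M-V/def2-TZVP//B3LYP-D3(BJ)/def2-SVP. What does each path have to pass? In rising order of the barrier in electronic energy above the separated molecules at ωB97M-V/def2-TZVP//B3LYP-D3(BJ)/def2-SVP in the gas phase: the endo meta path, 16.5 kcal/mol; the exo meta path, 17.6 kcal/mol; the endo para path, 19.4 kcal/mol, and the exo para path, 19.6 kcal/mol, about the same.

Now the pair that shares the meta orientation, where the two differ by endo or exo approach alone. Here the endo meta path is favoured over the exo meta path, of the paths computed, and the barrier in electronic energy above the separated molecules at ωB97M-V/def2-TZVP//B3LYP-D3(BJ)/def2-SVP in the gas phase of the exo meta path lies 1.1 kcal/mol above that of the endo meta path. How do the para paths stand against the endo meta path? The barrier in electronic energy above the separated molecules at ωB97M-V/def2-TZVP//B3LYP-D3(BJ)/def2-SVP in the gas phase of the endo meta path lies 2.9 kcal/mol below that of the endo para path. Next, the barrier in electronic energy above the separated molecules at ωB97M-V/def2-TZVP//B3LYP-D3(BJ)/def2-SVP in the gas phase of the endo meta path lies 3.1 kcal/mol below that of the exo para path. All four span a range of 3.1 kcal/mol between the lowest and the highest value of the barrier in electronic energy above the separated molecules at ωB97M-V/def2-TZVP//B3LYP-D3(BJ)/def2-SVP in the gas phase in the series.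

A barrier leaves the saddle points themselves undescribed, and the bonds come back into view. Which new bond has come further on each path? For the meta paths, C9-C3 is further along than C4-O1 at the transition state of the endo meta path, and at the transition state of the exo meta path, C9-C3 is further along than C4-O1. For the para paths, at the transition state of the endo para path, C9-O1 is less advanced than C4-C3, and at the transition state of the exo para path, C4-C3 is further along than C9-O1. Do the two bonds keep pace to the same degree? The endo paths show a synchronicity of 0.74 at the transition state of the endo para path and a synchronicity of 0.76 at the transition state of the endo meta path. The exo paths show a synchronicity of 0.77 at the transition state of the exo para path and a synchronicity of 0.71 at the transition state of the exo meta path.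

Where does charge gather in the aldehyde unit? Its carbon and oxygen come out as C3 with a charge of 0.15 e at the transition state of the endo meta path and O1 with a charge of -0.49 e. Beside them stand C3 with a charge of 0.16 e at the transition state of the exo meta path and O1 with a charge of -0.51 e. The para paths show, for these atoms, C3 with a charge of 0.15 e at the transition state of the endo para path and O1 with a charge of -0.50 e. Next come C3 with a charge of 0.15 e at the transition state of the exo para path and O1 with a charge of -0.49 e. And at the diene ends? There stand C4 with a charge of -0.14 e at the transition state of the endo para path and C9 with a charge of 0.00 e. Beside them come C9 with a charge of -0.15 e at the transition state of the endo meta path and C4 with a charge of 0.01 e.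

One quantity remains: where do the products lie relative to the separated molecules? In rising order of the reaction energy in electronic energy between the separate, relaxed molecules of the two sides at ωB97M-V/def2-TZVP//B3LYP-D3(BJ)/def2-SVP in the gas phase: the endo para path, -15.4 kcal/mol, and the exo meta path, -15.2 kcal/mol, and the exo para path, -15.0 kcal/mol, and the endo meta path, -14.8 kcal/mol, about the same.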